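`O=C1CC[N+:3](=[CH2:9])[N-:6]1.C[N:1]=[CH2:2]`

Let us start with what has to be made: two new bonds, C9-C2 and N6-N1, in the reaction `O=C1CC[N+:3](=[CH2:9])[N-:6]1.C[N:1]=[CH2:2]>>C[N:1]1[N:6]2C(=O)CC[N:3]2[CH2:9][CH2:2]1`. The step drawn here, read from left to right, is a 1,3-dipolar cycloaddition of an azomethine imine to an imine. This way round is computed here as a rival to the other one; whether partners of these two kinds take it in an experiment is not said here.

Now we read the left side of the board. The azomethine imine `[CH2:9]=[N+:3]1CCC(=O)[N-:6]1` is a ring of five atoms: the carbonyl carbon, two methylene carbons, then N3 and N6. N3 bears the formal positive charge and holds C9, a methylene end outside the ring, through a double bond. N6 bears the formal negative charge and is bonded to N3 and to the carbonyl carbon. So C9, N3 and N6 make up the dipole, with N3 as its middle atom. In the imine `[CH2:2]=[N:1]C`, C2 is a methylene end, double-bonded to N1, and N1 carries the methyl group.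

Now the right side. In `C[N:1]1[CH2:2][CH2:9][N:3]2CCC(=O)[N:6]12`, C9 is bonded to C2 and N6 to N1, so a new ring of five atoms closes through N1, N6, N3, C9 and C2, and it shares the N3-N6 bond with the old ring. Nothing is drawn as cut outright: C9-N3 drops to a single bond, and C2-N1 drops to a single bond. The formal charges on N3 and N6 are gone from the drawing.

The path we follow is the exo one, with the methyl group on N1 pointing away from N3, and the reacting atoms form a ring of five atoms at the transition state.

We agree on our terms now: the level is B3LYP-D3(BJ)/def2-SVP in the gas phase and the energies are given in electronic energy, unless something else is named; a barrier is counted from the complex of the two partners. For the bonds, the bond orders are of Wiberg's kind, in the IAO basis and the charges are IAO charges.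

We walk the path from the reactant end, with one finger on C9 and C2 and another on N6 and N1. At 1% of the stretch of the path in which the bonds change the electronic energy at B3LYP-D3(BJ)/def2-SVP in the gas phase is 6.9 kcal/mol above the complex of the two partners, with C9-C2 at 2.64 Å (bond order 0.07), N6-N1 at 2.60 Å (0.04).

Where does the transition state lie? The transition state comes at 28% of the stretch of the path in which the bonds change.

How high does it stand? The calculation finds a barrier of 19.3 kcal/mol in electronic energy above the complex of the two partners at B3LYP-D3(BJ)/def2-SVP in the gas phase. Beside it we write a barrier of 22.6 kcal/mol in electronic energy above the complex of the two partners at ωB97M-V/def2-TZVP//B3LYP-D3(BJ)/def2-SVP in the gas phase.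

And how far have the bond changes come there? Judged by how far the bond changes have come at the transition state, 40% on average (under 40% early, over 60% late), the transition state is central; the per cent of the stretch says where it lies on the way, which is another measure. The path runs in one stage.

Past the saddle point we go back to our two pairs, C9 with C2 and N6 with N1. At 75% of the stretch of the path in which the bonds change the electronic energy at B3LYP-D3(BJ)/def2-SVP in the gas phase is 0.8 kcal/mol below the complex of the two partners, with C9-C2 at 1.55 Å (bond order 0.98), N6-N1 at 1.51 Å (0.89). At 75% of that stretch the path is not yet at its end: the energy there lies 6.8 kcal/mol above the minimum at the product end of the path. We write down a reaction energy of -7.6 kcal/mol in electronic energy between the minima at the two ends of the path at B3LYP-D3(BJ)/def2-SVP in the gas phase.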